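The question: given `C/[CH:9]=[C:2](\N)[CH2:3][C:5]#N>>C[CH:9]([C:5]#N)[C:2](N)=[CH2:3]`, how high is the barrier of this step, and what does its transition state look like?

The forecaster pictured a shift of one carbon across a three-carbon frame. In the drawing of the reactant, C5 is the carbon of the cyano group and is bonded to the methylene carbon C3. C2 carries the amino group and a double bond to C9, and C9 carries the methyl group. In the product, `[CH2:3]=[C:2](N)[CH:9](C)[C:5]#N`, C5 is bonded to C9 and a methylene end stands at C3. So C9-C5 forms, C3-C5 breaks, C3-C2 rises to a double bond and C2-C9 drops to a single bond. The reacting atoms C2, C3, C5 and C9 form a ring of four atoms at the transition state.

The forecaster judged a concerted shift of this kind orbitally awkward. It reasoned that the migrating carbon should be nearly detached from both C3 and C9 at the transition state. The forecaster reasoned that such a shift would be costly by nature. It argued that the cyano group should stabilize negative charge on the migrating carbon. It argued that the amino group on C2 should stabilize positive charge on the allyl part. The forecaster pictured the transition state as a pair of a carbanion-like carbon and an amino-stabilized allyl cation. It concluded that this ionic character would make the step much cheaper than a bare alkyl shift. The methyl group on C9 would add a little further help. The transition state should sit midway between the two ends of the path. The forecaster expected C3-C5 and C9-C5 to be long and nearly equal. It expected C9-C5 to be slightly the longer of the two because the product side should lie higher in energy, but this reasoning is mistaken: by Hammond's postulate, a higher-lying product points to a later transition state and a shorter forming bond.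

Now to the calculation. On the energies, what follows is electronic energy at ωB97M-V/def2-TZVP on geometries from B3LYP-D3(BJ)/def2-SVP in the gas phase wherever nothing else is named, with each barrier counted from the minimum at the reactant end of the path. For this shift the calculation gives a barrier in electronic energy above the minimum at the reactant end of the path at ωB97M-V/def2-TZVP//B3LYP-D3(BJ)/def2-SVP in the gas phase that comes to 81.6 kcal/mol. The blind forecast of 38.0 kcal/mol for the barrier in electronic energy above the minimum at the reactant end of the path at ωB97M-V/def2-TZVP//B3LYP-D3(BJ)/def2-SVP in the gas phase came out 43.6 kcal/mol too low.

On the side of the leaving carbon, the path opens with C3-C5 measuring 1.47 Å at the reactant end of the path and reaches C3-C5 measuring 1.69 Å at the transition state. The forecast of 2.20 Å for C3-C5 came out 0.51 Å too long. For the new bond, the path ends with C9-C5 measuring 1.47 Å at the product end of the path, and the optimised saddle point has C9-C5 measuring 1.66 Å at the transition state. The forecast of 2.30 Å for C9-C5 came out 0.64 Å too long. Side by side, C9-C5 at the transition state, 1.66 Å, and C3-C5, 1.69 Å, are about the same.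

The motion across the saddle point is a single imaginary frequency of 1419i cm-1. Within that motion, of the stretching of the two forming and breaking bonds in the imaginary mode, C9-C5 makes up 47%.

Next comes the question of how far the bonds have changed, and here bond orders are Wiberg bond orders in the IAO basis and charges are IAO charges, at B3LYP-D3(BJ)/def2-SVP. The saddle point carries a bond order of 0.71 for C9-C5 at the transition state and a bond order of 0.70 for C3-C5. Within the carbon frame it carries a bond order of 1.06 for C3-C2 and a bond order of 1.05 for C2-C9. In terms of progress, C9-C5 has covered 68% of the way to its product bond order, and C3-C5 has covered 34% of the way to its product bond order. At the transition state, C3-C5 is less advanced than C9-C5. The two forming and breaking bonds have made 51% of their change in bond order on average at the transition state, and the path runs in one stage. The blind forecast that the transition state would be central holds: the saddle point is central.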